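`CC(C)CC(C)(C)[S@H+:6][SiH2-:4]>>CC(C)CC(C)(C)[S:6][SiH3:4]`

`CC(C)(c1cccc(Cl)c1)[S@@H+:6][SiH2-:4]>>CC(C)(c1cccc(Cl)c1)[S:6][SiH3:4]`

The two reactions shown share their class: either one, taken from left to right as drawn, is a shift of a hydrogen from sulfur to silicon in the Lewis adduct of a silylene with a single thiol molecule, the second half of the insertion into the S-H bond, computed in the gas phase.

The single change between the two structures is one group: an isobutyl group in the isobutyl member, a 3-chlorophenyl group in the 3-chlorophenyl member. The left-hand side of each reaction is one molecule with two formal charges: S6 carries the positive charge and bears H6, while Si4, bonded to S6, carries the negative charge and two hydrogens. The right-hand side is again one molecule, now with no formal charges: S6 has two bonds, one to carbon and one to Si4, and Si4 bears three hydrogens, the former H6 among them. In both members, the right-hand side has the Si4-H6 bond, which is absent on the left-hand side, and the S6-H6 bond is gone. On each side, the varied group stands on the carbon attached to S6, and that carbon also bears two methyl groups. One carbon therefore separates the varied group from S6, and the group itself has no bond to S6, Si4 or H6. The isobutyl group is attached there through its methylene carbon, the 3-chlorophenyl group through a carbon of its six-membered ring, with the chlorine meta to that carbon.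

Lower means further towards the negative; at 1.0 kcal/mol or less apart, two reaction energies are too close to call; right-hand side less left-hand side, taken between the reactant and the product, each at its lowest located minimum: that is either member's reaction energy; the four numbers rest on the structures optimised at B3LYP-D3(BJ)/def2-SVP; what is compared throughout is the electronic reaction energy in the gas phase.

At M06-2X/def2-TZVP the isobutyl member shows a reaction energy of -43.0 kcal/mol, the 3-chlorophenyl member one of -45.5 kcal/mol; the two differ by 2.5 kcal/mol, with the 3-chlorophenyl member the lower.

At ωB97M-V/def2-TZVP, -42.6 kcal/mol is computed as the reaction energy of the isobutyl member, -45.2 kcal/mol as that of the 3-chlorophenyl member; the 3-chlorophenyl member's reaction energy is the lower of the two, by 2.6 kcal/mol.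

The 3-chlorophenyl member's reaction energy less the isobutyl member's equals the energy of an exchange on paper, in which the 3-chlorophenyl member's reaction runs forwards and the isobutyl member's backwards.

The step from M06-2X/def2-TZVP to ωB97M-V/def2-TZVP changes the reaction energy of the isobutyl member by +0.4 kcal/mol and that of the 3-chlorophenyl member by +0.3 kcal/mol; with its sign, the difference is -2.5 kcal/mol before and -2.6 kcal/mol after the change, 0.1 kcal/mol apart.

For this class the count runs over 123 pairs, which draw on 117 reactions: a reaction energy shifts by 0.6 kcal/mol in the median, a difference by 0.1 kcal/mol (sizes only); eight in ten differences change by 0.3 kcal/mol at most; ranking is possible at M06-2X/def2-TZVP for 66 pairs: at ωB97M-V/def2-TZVP the ranking comes out the same in 60, opposite in none, too close to call in 6; the pairs counted for the class include this pair.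

Given a further pair from this class, take the difference as it stands at M06-2X/def2-TZVP and use that value at ωB97M-V/def2-TZVP: eight pairs out of ten stay within 0.3 kcal/mol; of the 66 ranked pairs the ranking survives in 60; for a single reaction energy the median shift is 0.6 kcal/mol: at least twice a difference's 0.1 kcal/mol; what is measured is the change of level, not the error of either level.

Held against that rule, this pair's difference changes by 0.1 kcal/mol, within the rule's 0.3 kcal/mol; at M06-2X/def2-TZVP as at ωB97M-V/def2-TZVP, the lower reaction energy belongs to the 3-chlorophenyl member.

How often such an estimate holds was counted on some computed cases of the class; for further cases it may hold less often.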